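Which bonds have to be made and broken between the labelled atoms of `C[C:8](=[O:9])[C@H:7](c1cccnc1)[SiH:1](C)C>>C/[C:8]([O:9][SiH:1](C)C)=[CH:7]\c1cccnc1`?

As drawn, from left to right, this step is a 1,3-shift of a silyl group from carbon to oxygen.

Si1-O9 is the bond to be made and Si1-C7 the bond to be broken. Two further bonds change with them, both on the carbon chain. C7-C8 rises to a double bond, and C8-O9 drops to a single bond.

What is the reactant, atom by atom? It is a ketone, `C[C:8](=[O:9])[C@H:7](c1cccnc1)[SiH:1](C)C`. C8 is the carbonyl carbon: it carries O9 by a double bond, a methyl group and C7. C7 carries C8, Si1, one hydrogen and a pyridine ring. The ring is joined to C7 through a ring carbon that has one ring carbon between it and the ring nitrogen. These four different groups make C7 a stereocentre as drawn.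

What sits on the silicon? Si1 carries one hydrogen and two methyl groups, and it keeps all three through the step. In the reactant its fourth bond goes to C7. O9 starts with C8 as its sole neighbour.

What does the step leave untouched? The pyridine ring and the methyl group on C8 stand outside the list of changing bonds.

What is new in the product, `C/[C:8](=[CH:7]\c1cccnc1)[O:9][SiH:1](C)C`? O9 now bears Si1 and links it to C8 by single bonds. C7 and C8 share a carbon-carbon double bond, on which the methyl group and the pyridine ring are drawn on the same side. C7 is no longer a stereocentre.

Counted from the reactant at its lowest located minimum: electronic energies, gas phase, geometries from B3LYP-D3(BJ)/def2-SVP throughout.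

This step's barrier reads 28.4 kcal/mol at B3LYP/def2-SVP and 29.7 kcal/mol at B3LYP-D3(BJ)/def2-SVP, a move by +1.3 kcal/mol.

The class's own record, 118 steps computed alike: a median move of +1.0 kcal/mol, eight of ten from -0.1 kcal/mol to +1.7 kcal/mol: this step lies inside that span.

For a next step of this class computed alike: add the class's median to the barrier at B3LYP/def2-SVP and allow for 1.1 kcal/mol: in eight of ten or more of these steps the sum lay that near the barrier at B3LYP-D3(BJ)/def2-SVP.

For this step too the sum came within the allowance: 29.4 kcal/mol, 0.3 kcal/mol from its barrier at B3LYP-D3(BJ)/def2-SVP; without the median added the miss is 1.3 kcal/mol; this step is itself among the 118 steps counted.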